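Bonds to track in `CC[SiH2:1][N:5](C)[C:7](C)=[O:2]>>CC[SiH2:1][O:2]/[C:7](C)=[N:5]/C`: Si1-O2 forms and Si1-N5 breaks. As drawn, from left to right, this step is a 1,3-shift of a silyl group from nitrogen to oxygen. Notes on the left side of the arrow. The reactant is an amide whose nitrogen carries a silicon group. Si1 has four neighbours: the carbon of an ethyl group, two hydrogens and N5. N5 has three neighbours: Si1, the carbon of a methyl group and C7. C7 is the carbonyl carbon, with a methyl group of its own, N5, and O2 joined by a double bond. O2 has C7 as its one neighbour. Now the right side. The product holds the same atoms, so the two structures are isomers. Si1 still has its ethyl group and its two hydrogens, and its fourth neighbour is O2. O2 has two neighbours, Si1 and C7. N5 has two neighbours as well, C7 and its methyl group. C7 keeps its methyl group and stays bonded to both N5 and O2. The drawn bond types around C7 change: N5-C7 rises to a double bond, and C7-O2 drops to a single bond. Tally for later: one bond forms, one bond breaks, two bonds change order, and everything else stays as drawn. The ethyl group never leaves Si1, and the methyl groups never leave N5 and C7. Around the reacting atoms the carbon groups number three: the ethyl group on Si1, the methyl group on N5, the methyl group on C7. No hydrogen changes its atom in this step, and neither structure carries a formal charge. Si1 is the atom that changes partner; N5 and O2 are the two atoms it trades between, and C7 is the one carbon linking them. How far have Si1-O2 and Si1-N5 come at the saddle point? At B3LYP-D3(BJ)/def2-SVP in the gas phase: electronic energies, counted from the minimum at the reactant end of the path; a bond's progress is the share made of its change in Wiberg bond order between the path's two ends. This step's barrier is 15.0 kcal/mol and its reaction energy +5.5 kcal/mol. The saddle point has Si1-O2 at 1.95 Å (bond order 0.43) and Si1-N5 at 2.01 Å (bond order 0.47). On the mean the two forming and breaking bonds have come 50% of their way at the saddle point; the 46 steps of its class computed alike show a median of 51%, eight of ten between 48% and 55%: this step lies inside that span. Halved at the median of their reaction energies, +9.2 kcal/mol, these steps show a median of 49% at the saddle points of the less uphill half and of 53% in the other half: in this class the bonds have come less far at the saddle points of the less uphill steps; this step is of the less uphill half. Its class beside two others computed alike, in the order of their median reaction energies; each gives that median and the median of how far the bonds have come at the saddle points: a 1,3-dipolar cycloaddition of an azide to an alkyne, 145 steps: -66.6 kcal/mol, 22%; a [3,3]-sigmatropic rearrangement of an allylic cyanate or thiocyanate to an isocyanate or isothiocyanate, 162 steps: -29.8 kcal/mol, 38%; this step's class, 46 steps: +9.2 kcal/mol, 51%. On a next step of this step's class allow for 4 points to either side of the class's median: eight of ten or more of its steps lie within that; less far the less uphill that next step is.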